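`CC(C)([N+](=O)[O-])[C:1]#[CH:4].C[S:5][OH:9]>>CC(C)([N+](=O)[O-])[C:1](=[CH2:4])[S@@:5](C)=[O:9]`

`CCC(C)(C)[C:1]#[CH:4].C[S:5][OH:9]>>CCC(C)(C)[C:1](=[CH2:4])[S@:5](C)=[O:9]`

The pair shown is made of two reactions of a single class: each time, from left to right as drawn, a syn addition of a sulfenic acid to an alkyne over five centres, giving the vinyl sulfoxide.

Both reactions start from the same sulfenic acid, in which S5 carries a methyl group and O9 carries H9, and from a terminal alkyne whose triple bond joins C1 to C4. Each left-hand side holds these two molecules, and each right-hand side holds one, the vinyl sulfoxide. On the right-hand side, C4-H9 and C1-S5 are new bonds, and O9-H9 is lost. C4 is now a methylene end. C4-C1 is drawn as a double bond there, and the sulfur-oxygen bond, the one link left to O9, is drawn double as well. The nitro member and the ethyl member differ in one group, which stands on the carbon bonded to C1. That carbon also bears two methyl groups. In the nitro member the group is a nitro group, bonded through its nitrogen; in the ethyl member it is an ethyl group. On both sides of each reaction the group keeps this place: one carbon separates it from C1, and two carbons separate it from C4.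

Both reaction energies are defined alike: the difference between the separate, relaxed molecules of the two sides, with the left-hand side subtracted; lower means more negative or less positive, and a lower member is named only where the two differ by more than 1.0 kcal/mol; the reaction energies compared are electronic ones, for the gas phase; the same structures, those optimised at B3LYP-D3(BJ)/def2-SVP, are used at both levels. For the reaction energy at B3LYP/def2-SVP the calculation returns -19.2 kcal/mol for the nitro member and -15.2 kcal/mol for the ethyl member; the two differ by 4.0 kcal/mol, with the nitro member the lower. Taken at B3LYP-D3(BJ)/def2-SVP, the reaction energy is -28.5 kcal/mol in the nitro member's case and -24.9 kcal/mol in the ethyl member's; the two differ by 3.6 kcal/mol, with the nitro member the lower. On paper, the ethyl member's reaction forwards and the nitro member's backwards add up to an exchange, whose energy is the ethyl member's reaction energy less the nitro member's. From B3LYP/def2-SVP to B3LYP-D3(BJ)/def2-SVP, -9.3 kcal/mol is the shift of the nitro member's reaction energy and -9.7 kcal/mol that of the ethyl member's: the difference goes from +4.0 kcal/mol to +3.6 kcal/mol, a change of 0.4 kcal/mol. For this class the count runs over 279 pairs, which draw on 200 reactions: a reaction energy shifts by 6.6 kcal/mol in the median, a difference by 0.4 kcal/mol (sizes only); eight in ten differences change by 0.9 kcal/mol at most; of 184 pairs with a lower member at B3LYP/def2-SVP, that member is still the lower at B3LYP-D3(BJ)/def2-SVP in 170, the other one in none, and the call is too close in 14; the pairs counted for the class include this pair. For one more pair from the class, estimate the difference at B3LYP-D3(BJ)/def2-SVP by the one at B3LYP/def2-SVP; eight times out of ten the two lie within 0.9 kcal/mol; in 170 of the 184 ranked pairs the lower member stays the same; a difference changes by 0.4 kcal/mol in the median, a reaction energy on its own shifts by 6.6 kcal/mol: at least twice as much; whether either level is right in itself, these counts do not say. Held against that rule, this pair's difference changes by 0.4 kcal/mol, within the rule's 0.9 kcal/mol; and the nitro member keeps the lower reaction energy from B3LYP/def2-SVP to B3LYP-D3(BJ)/def2-SVP.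

How often such an estimate holds was counted on some computed cases of the class; for further cases it may hold less often.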